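The reactant side holds two molecules, and the whole change reads `C[C:3](CO)=[CH2:10].C[C:7](=[O:4])[O:8][OH:9]>>C[C@@:3]1(CO)[CH2:10][O:9]1.C[C:7]([OH:4])=[O:8]`. One is an alkene whose terminal methylene carbon is double-bonded to a carbon that bears a methyl group and a hydroxymethyl group; the other is a peracid, an acetyl group joined to a hydroperoxy unit. As drawn, C10-O9, C3-O9 and H9-O4 form, while O9-H9 and O9-O8 break, which leaves an epoxide and acetic acid. In the naming used below, partner A is `[CH2:10]=[C:3](C)CO`, which bears C3 and C10, and partner B is `C[C:7](=[O:4])[O:8][OH:9]`, which bears H9, O4, C7, O8 and O9. For the computed path, where the path begins and where it ends, the molecules lie side by side in one complex.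

Atom by atom, the IAO charge, at B3LYP-D3(BJ)/def2-SVP, in e at the reactant end of the path, then at the transition state, then at the product end: C10 -0.33, -0.20, -0.07; C3 0.02, 0.11, 0.20; O9 -0.32, -0.39, -0.41; H9 0.35, 0.34, 0.34; O8 -0.15, -0.35, -0.47; C7 0.52, 0.52, 0.54; O4 -0.45, -0.51, -0.47.

O8 is the peroxide oxygen bonded to the carbonyl carbon C7, and the largest shift toward negative charge among the named atoms on the way to the transition state is O8's: 0.20 e. C10 is the unsubstituted methylene end of the alkene double bond, and on the way to the transition state C10 has become more positive by 0.13 e: the largest such shift among the named atoms.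

The Wiberg bond orders (IAO basis, at B3LYP-D3(BJ)/def2-SVP) of the bonds that change, again at the reactant end of the path, the transition state and the product end: C10-O9 0.01, 0.35, 0.92; C3-O9 0.01, 0.22, 0.87; H9-O4 0.06, 0.17, 0.71; O9-H9 0.76, 0.70, 0.14; O9-O8 0.97, 0.50, 0.00; O8-C7 1.09, 1.33, 1.69; C10-C3 1.89, 1.49, 0.98; C7-O4 1.75, 1.57, 1.19.

O9-O8 is the peroxide bond of the peracid and O9-H9 the bond from its terminal oxygen to hydrogen; among the bonds that form or break the one furthest along at the transition state is O9-O8, which breaks, at 48% of its change in bond order; the one least far along is O9-H9, which breaks, at 11%. The peracid carries both of these bonds, the alkene only the C10-C3 double bond, and to reach its shape at the transition state partner B needs 27.9 kcal/mol of electronic energy and partner A 1.7 kcal/mol at B3LYP-D3(BJ)/def2-SVP in the gas phase: the larger part of the distortion is partner B's. Against that cost of distortion the calculation sets an electronic interaction energy of -22.7 kcal/mol between the two distorted partners at the transition state at B3LYP-D3(BJ)/def2-SVP in the gas phase.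

Added up over the changing bonds that end at one atom, the Wiberg orders at the reactant end of the path, at the transition state and at the product end come to: O8 (O9-O8 and O8-C7): 2.06, 1.83, 1.69, at the transition state neither lowest nor highest by as much as 0.10; C10 (C10-O9 and C10-C3): 1.90, 1.84, 1.90, the same within 0.10 at all three.

For the transfer of O9 from the peracid to the alkene carbons, the computed path has a 19.9 kcal/mol barrier in electronic energy above the separated molecules at ωB97M-V/def2-TZVP//B3LYP-D3(BJ)/def2-SVP in the gas phase.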